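In `CC(C)C(C)(C)[C:2]#[CH:6].C[S:1][OH:8]>>CC(C)C(C)(C)/[CH:2]=[CH:6]/[S@@:1](C)=[O:8]`, a tertiary alkyl group sits on C2 and a hydrogen on C6 of the alkyne, while the sulfenic acid carries a methyl group on S1 and the hydrogen H8 on O8. The step drawn here, read from left to right, is a syn addition of a sulfenic acid to an alkyne over five centres, giving the vinyl sulfoxide. The carbon attached to C2 is quaternary, with two methyl groups and an isopropyl group on it. C6-S1 forms at the terminal carbon and C2-H8 forms at the carbon next to the quaternary centre; O8-H8 breaks. C2-C6, a triple bond in the alkyne, is a double bond in the product. The link between S1 and O8, drawn single in the acid, is drawn double in the sulfoxide. In the product C2 bears the former H8 and the alkyl group, and C6 bears S1 and its own hydrogen. Across the double bond the alkyl group and S1 are drawn trans, and S1 is drawn with a defined configuration. Geometries from B3LYP-D3(BJ)/def2-SVP; on them electronic energies in the gas phase, barriers from the separated molecules. The barrier of this step: 16.3 kcal/mol at B3LYP/def2-SVP; 10.0 kcal/mol at B3LYP-D3(BJ)/def2-SVP; the move, -6.3 kcal/mol. That move has a median of -6.4 kcal/mol in its class (338 steps computed alike) and runs from -9.1 kcal/mol to -5.1 kcal/mol in eight of ten: this step lies inside that span. For a next step of this class computed alike, add the class's median to its barrier at B3LYP/def2-SVP and allow 2.7 kcal/mol either way for the barrier at B3LYP-D3(BJ)/def2-SVP: eight of ten or more of the counted steps lay inside. With nothing added this step's barriers at B3LYP/def2-SVP and at B3LYP-D3(BJ)/def2-SVP lie 6.3 kcal/mol apart; counting the median in, the sum is 9.9 kcal/mol, the distance 0.1 kcal/mol: within the allowance. This step is itself among the 338 steps counted.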